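Look at the drawn reactant, `[H]/[N:9]=[C:1](/C)[C:8](C)(N)[OH:3]`, and see what sits where. C1 is the imine carbon, doubly bonded to N9 and carrying a methyl group. Its neighbour C8 is a saturated carbon with four substituents: a methyl group, an amino group, the hydroxyl oxygen O3, and C1 itself. In the product, `C[C:1]1([OH:3])[NH:9][C:8]1(C)N`, the atoms C1, N9 and C8 make up a three-membered ring, the hydroxyl group stands on C1, and the amino group is still on C8. What has to happen? The bond C8-O3 breaks, C1-O3 forms, and C8-N9 forms, while C1-N9 drops to a single bond. The reacting atoms C1, O3, C8 and N9 form a ring of four atoms at the transition state.

What would you expect from the structures alone? The forecaster reasoned that the amino group could donate into C8 as the hydroxyl group leaves. It therefore expected C8-O3 to stretch first, with N9 expected to swing toward C8 in the same motion. The forecaster thought that C1 would accept the oxygen only once N9 had given up its double bond, so C1-O3 should come afterwards. One transition state was expected, but with a path in two recognisable stages. The forecaster argued that a small ring made from an open imine should cost energy, so the transition state should be late. The forecaster judged that cleaving a carbon-oxygen single bond unassisted should be costly, and it expected the barrier to reflect that.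

Now walk along the path with me. Two conventions before any number. For the energies, the level is B3LYP-D3(BJ)/def2-SVP in the gas phase and the energies are given in electronic energy, unless something else is named; a barrier is counted from the minimum at the reactant end of the path. For the bonds, the bond orders are of Wiberg's kind, in the IAO basis.

Where do the three bonds stand at the reactant end of the stretch? In the calculation, at 2% of the stretch of the path in which the bonds change the electronic energy at B3LYP-D3(BJ)/def2-SVP in the gas phase is 16.5 kcal/mol above the minimum at the reactant end of the path, with C8-N9 at 2.48 Å (bond order 0.04), C1-O3 at 2.18 Å (0.06), C8-O3 at 1.60 Å (0.78).

Next, look for the top of the path. Where does it lie? The calculation finds that the transition state lies at 44% of the stretch of the path in which the bonds change. How high is it? The climb comes out as a 54.8 kcal/mol barrier in electronic energy above the minimum at the reactant end of the path at B3LYP-D3(BJ)/def2-SVP in the gas phase. Single points on the same geometries give a 56.0 kcal/mol barrier in electronic energy above the minimum at the reactant end of the path at ωB97M-V/def2-TZVP//B3LYP-D3(BJ)/def2-SVP in the gas phase. On the height, the blind forecast of 58.0 kcal/mol for the barrier in electronic energy above the minimum at the reactant end of the path at B3LYP-D3(BJ)/def2-SVP in the gas phase came out 3.2 kcal/mol too high. The blind forecast that the transition state would be late does not hold: judged by how far the bond changes have come, the transition state is central.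

Which of the bonds to C8 is the one to watch for the sequence? The computed bond orders say that along the path C8-O3 changes before C8-N9. For the two forming bonds, along the path C8-N9 lags behind C1-O3. So the forecaster's guess that C1-O3 would form only after N9 had swung in toward C8 does not hold. And the two bonds to oxygen? The blind forecast that C8-O3 would change before C1-O3 along the path stays open: the calculation does not settle it.

Does the path show separate parts? As to its shape, the forecast that the path would run in two stages does not hold: the path has a single stage.

Finally, go to the product end and look at the ring-closing bond and at the oxygen on its new carbon. There, at 99% of the stretch of the path in which the bonds change the electronic energy at B3LYP-D3(BJ)/def2-SVP in the gas phase is 23.0 kcal/mol above the minimum at the reactant end of the path, with C8-N9 at 1.69 Å (bond order 0.78), C1-O3 at 1.39 Å (0.97), C8-O3 at 2.42 Å (0.02).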